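We begin with what the forecaster had in front of it: the structures, the bonds that change, the level, the medium and the question. It had no number of the calculation, neither an energy nor a distance. Let us put on the board what it had.

The reaction as drawn is `Clc1ccc([C:4]#[N+:1][S-:5])cc1.C[C:2]#[C:8]Br>>C[c:2]1[c:4](-c2ccc(Cl)cc2)[n:1][s:5][c:8]1Br`. The step drawn here, read from left to right, is a 1,3-dipolar cycloaddition of a nitrile sulfide to an alkyne. Partner A is `[S-:5][N+:1]#[C:4]c1ccc(Cl)cc1`, which bears N1, C4 and S5, and partner B is `C[C:2]#[C:8]Br`, which bears C2 and C8.

Let us read the left side slowly. C4 carries the chlorophenyl ring and shares a triple bond with N1, N1 bears the formal positive charge, and S5 bears the formal negative charge at the end of the chain. In the other molecule, C2 carries the methyl group, C8 carries the bromine, and a triple bond joins C2 and C8. On the right side of the arrow, C4-C2 and S5-C8 are the new bonds. The product is a five-membered ring.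

Now we follow the forecaster's thinking, with the whiteboard still free of numbers. The forecaster reasoned that the new ring would be strongly stabilized and that the step should be strongly exothermic. The forecaster concluded that the transition state should sit early. Both forming bonds would still be long there, and the dipole would be only modestly bent. Next come the two contacts. The forecaster argued that carbon orbitals are compact, so that C4-C2 should be the shorter of the two. S5-C8 should stay considerably longer, given the large covalent radius of sulfur. Last comes the height of the climb. The forecaster judged the dipole soft and reactive and the alkyne activated, and it inferred that the barrier should be low.

Let us turn to the calculation and go to the saddle point. The calculation characterises it by a single imaginary frequency of 363i cm-1, and the path has a single stage.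

Take the carbon-carbon contact. The optimised structure has C4-C2 measuring 2.42 Å at the transition state. The forecast of 2.30 Å for C4-C2 came out 0.12 Å too short, which counts as a hit.

At the sulfur end, the same structure has S5-C8 measuring 2.63 Å. The forecast of 2.65 Å for S5-C8 came out 0.02 Å too long, which counts as a hit.

How far do these contacts still have to travel? The path ends with C4-C2 measuring 1.45 Å at the product end of the path and S5-C8 measuring 1.73 Å.

Distances alone leave us short of the electrons, and for those we need one convention on the board: the bond orders are of Wiberg's kind, in the IAO basis and the charges are IAO charges, at B3LYP-D3(BJ)/def2-SVP. The bond order of C4-C2 at the transition state, 0.19, and that of S5-C8, 0.24, are about the same. On the multiple bonds of the two reactants, the saddle point carries a bond order of 2.19 for C4-N1 at the transition state and a bond order of 2.53 for C2-C8. How far has each new bond come? C4-C2 has covered 16% of the way to its product bond order, and S5-C8 has covered 21% of the way to its product bond order. On average the two forming bonds stand at 18% of their change in bond order, and the calculation gives a synchronicity of 0.87 at the transition state. At the transition state, S5-C8 and C4-C2 are about equally far along. The blind forecast that the transition state would be early holds: the saddle point is early.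

Two more readings of the same saddle point belong on the board. In the motion across it, of the stretching of the two forming bonds in the imaginary mode, C4-C2 makes up 69%, and of the stretching of the two forming bonds in the imaginary mode, S5-C8 makes up 31%. For the sulfur atom we set side by side S5 with a charge of -0.09 e at the reactant end of the path and S5 with a charge of 0.07 e at the transition state.

Now we come to energies, and we fix the convention for them. Unless something else is named, an energy here is an electronic energy at ωB97M-V/def2-TZVP on geometries from B3LYP-D3(BJ)/def2-SVP in the gas phase, and a barrier is counted from the separated molecules. Across the whole step we have a reaction energy in electronic energy between the separate, relaxed molecules of the two sides at ωB97M-V/def2-TZVP//B3LYP-D3(BJ)/def2-SVP in the gas phase that comes to -87.8 kcal/mol.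

What does a continuum around the molecules do to the climb? Going from the gas phase to the SMD (solvation model based on density) continuum model of acetonitrile at B3LYP-D3(BJ)/def2-SVP, in electronic energy, raises the barrier, counted from the separated molecules, by 2.1 kcal/mol. Going from the gas phase to the SMD (solvation model based on density) continuum model of toluene at B3LYP-D3(BJ)/def2-SVP, in electronic energy, raises the barrier, counted from the separated molecules, by 2.0 kcal/mol.

We stay in the gas phase for the height itself and write the methods in a column. Keeping the structures of the saddle point and of the minima on both sides as B3LYP-D3(BJ)/def2-SVP gave them, the barrier in electronic energy above the separated molecules in the gas phase is 11.0 kcal/mol at B3LYP-D3(BJ)/def2-SVP, 13.0 kcal/mol at B3LYP-D3(BJ)/def2-TZVP, 15.5 kcal/mol at M06-2X/6-31G(d), 17.2 kcal/mol at ωB97X-D/def2-TZVP and 14.5 kcal/mol at ωB97M-V/def2-TZVP. The blind forecast of 12.0 kcal/mol for the barrier in electronic energy above the separated molecules at ωB97M-V/def2-TZVP//B3LYP-D3(BJ)/def2-SVP in the gas phase came out 2.5 kcal/mol too low.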